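Look first at what is drawn. One partner is `C[NH:4]CCO`: its nitrogen N4 carries a methyl group, a hydroxyethyl chain and the hydrogen H4. The other partner is `[N:5]#[N:2]`, two nitrogen atoms, N5 and N2, joined by a triple bond and bearing nothing else. The product is `[H]/[N:2]=[N:5]\[N:4](C)CCO`. What has to happen? N4-N5 forms, N2-H4 forms, and N4-H4 breaks. Written out with labels, the step is `C[NH:4]CCO.[N:5]#[N:2]>>C[N:4](CCO)/[N:5]=[N:2]\[H]`. The reacting atoms N4, N5, N2 and H4 form a ring of four atoms at the transition state.

What would you say about this step with only the drawings before you? A forecaster tried just that. The forecaster reasoned that the triply bonded partner offers the lone pair on the amine nitrogen nothing to attack. It reasoned that a strong multiple bond would have to be given up before any new bond pays back. The forecaster judged the alkyl groups on the amine nitrogen to be of small help against that. It expected the step to cost energy overall, and it expected a four-centre addition of this kind to face a very high barrier. The forecaster inferred from the energy cost that the transition state should be late. Within the hydrogen transfer, it expected the old bond to hydrogen to loosen before the new one gains strength, since the hydrogen should have to be released before the distant nitrogen can reach it. The forecaster pictured all changes tied to one transition state, so it expected a path in a single stage.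

Now walk along the computed path with me. Two conventions come before anything else. On energies, what follows is electronic energy at B3LYP-D3(BJ)/def2-SVP in the gas phase wherever nothing else is named, with each barrier counted from the complex of the two partners. On the bonds, by bond order is meant the Wiberg bond order in the IAO basis, by charge the IAO charge.

Where do the four atoms stand at the top of the path? Keep your eye on H4 between its two nitrogen neighbours, and on the distance from N4 to N5: at 19% of the stretch of the path in which the bonds change the electronic energy at B3LYP-D3(BJ)/def2-SVP in the gas phase is 85.0 kcal/mol above the complex of the two partners, with N2-H4 at 1.18 Å (bond order 0.58), N4-N5 at 1.98 Å (0.58), N4-H4 at 1.60 Å (0.31). How high is that? The path's own summit stands for an 85.0 kcal/mol barrier in electronic energy above the complex of the two partners at B3LYP-D3(BJ)/def2-SVP in the gas phase. A single-point energy on the same geometry yields a 96.1 kcal/mol barrier in electronic energy above the complex of the two partners at ωB97M-V/def2-TZVP//B3LYP-D3(BJ)/def2-SVP in the gas phase. Regarding the height, the blind forecast of 65.0 kcal/mol for the barrier in electronic energy above the complex of the two partners at B3LYP-D3(BJ)/def2-SVP in the gas phase was 20.0 kcal/mol too low.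

Which of the two bonds to hydrogen moves ahead of the other? The blind forecast that N4-H4 would change before N2-H4 along the path does not hold: along the path N4-H4 and N2-H4 change together. As for the position of the summit, the forecast that the transition state would be late holds: judged by how far the bond changes have come, the transition state is late.

Does the path run through in one sweep? On its shape: the forecast that the path would run in one stage does not hold: the path runs in two stages through a single transition state, with no minimum between them.

Finally, go to the product end and look at the same three distances once more, the former H4 now sitting on N2 and N4 joined to N5: at 99% of the stretch of the path in which the bonds change the electronic energy at B3LYP-D3(BJ)/def2-SVP in the gas phase is 55.8 kcal/mol above the complex of the two partners, with N2-H4 at 1.05 Å (bond order 0.88), N4-N5 at 1.43 Å (1.02), N4-H4 at 2.26 Å (0.02).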